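`C/[C:7](=[N:1]/[CH3:2])[CH2:3]C`

Three bonds carry this fragmentation: C3-C7 breaks, C2-H2 breaks, and C3-H2 forms. The reactant `C/[C:7](=[N:1]/[CH3:2])[CH2:3]C` is an imine in which C7 is doubly bonded to N1 and bears a methyl group and an ethyl group, the latter attached through C3. N1 carries a methyl group, C2, and H2 is one of its hydrogens. In the products the ethyl group has left C7 and taken H2 with it, giving ethane, `C[CH3:3]`. What remains is `C[C-:7]=[N+:1]=[CH2:2]`, drawn with a formal negative charge on C7, a formal positive charge on N1, and double bonds from N1 to both carbon neighbours. The whole change is written `C/[C:7](=[N:1]/[CH3:2])[CH2:3]C>>C[CH3:3].C[C-:7]=[N+:1]=[CH2:2]`.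

The structures say which atoms trade partners. They are silent on the price. How high is the saddle point that links the imine to the two fragments, and how does that height depend on the level chosen to evaluate it? How does the energy of the product pair stand against that of the imine?

A convention is needed at this point: unless something else is named, an energy here is an electronic energy at B3LYP-D3(BJ)/def2-SVP in the gas phase, and a barrier is counted from the minimum at the reactant end of the path. The saddle point and the two adjoining minima were optimised at that level, and the other levels are single points on those structures. For the climb, the calculation finds an 85.9 kcal/mol barrier in electronic energy above the minimum at the reactant end of the path at B3LYP-D3(BJ)/def2-SVP in the gas phase. The step ends with a reaction energy of 44.7 kcal/mol in electronic energy between the minima at the two ends of the path at B3LYP-D3(BJ)/def2-SVP in the gas phase.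

The next level in turn yields a 93.1 kcal/mol barrier in electronic energy above the minimum at the reactant end of the path at M06-2X/def2-TZVP//B3LYP-D3(BJ)/def2-SVP in the gas phase. Set against the geometry's own level, in electronic energy in the gas phase, the change from B3LYP-D3(BJ)/def2-SVP to M06-2X/def2-TZVP//B3LYP-D3(BJ)/def2-SVP raises the barrier, counted from the minimum at the reactant end of the path, by 7.1 kcal/mol. The accompanying result for the two ends of the path is a reaction energy of 48.7 kcal/mol in electronic energy between the minima at the two ends of the path at M06-2X/def2-TZVP//B3LYP-D3(BJ)/def2-SVP in the gas phase.

The remaining level returns a 93.6 kcal/mol barrier in electronic energy above the minimum at the reactant end of the path at ωB97M-V/def2-TZVP//B3LYP-D3(BJ)/def2-SVP in the gas phase, with a reaction energy of 50.2 kcal/mol in electronic energy between the minima at the two ends of the path at ωB97M-V/def2-TZVP//B3LYP-D3(BJ)/def2-SVP in the gas phase. For this saddle point, in electronic energy in the gas phase, the change from B3LYP-D3(BJ)/def2-SVP to ωB97M-V/def2-TZVP//B3LYP-D3(BJ)/def2-SVP raises the barrier, counted from the minimum at the reactant end of the path, by 7.6 kcal/mol.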